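Let us begin with what stands on the board: `CC(C)c1cc[c:5](-[c:8]2[n:1][o:3][c:2](=O)[o:4]2)o1>>CC(C)c1cc[c:5]([N:1]=[C:8]=[O:4])o1.O=[C:2]=[O:3]`. On the left, C5 is a furan carbon, and C5 and the carbon with the isopropyl group both flank the ring oxygen of the furan. C5 is joined to C8 of a five-membered ring. Going round that ring we meet C8, N1, O3, C2 and O4, and O4 closes back onto C8. C2 also carries a carbonyl oxygen. On the right, C5 sits on N1, N1 on C8 and C8 on O4, and C2 leaves with O3 and its carbonyl oxygen as carbon dioxide. As drawn, from left to right, this step is a loss of carbon dioxide from a dioxazolone to an isocyanate (the Lossen type). Of the bonds as drawn, C5-N1 forms, while C5-C8, N1-O3 and C2-O4 break.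

What should happen, going by these structures alone? The forecaster reasoned that N1-O3 would be the weak link of the ring. It reasoned that stretching N1-O3 along with C2-O4 would let the ring unzip. The forecaster expected the shift of C5 onto N1 to lag behind this cleavage, so that C2-O4 would change clearly ahead of C5-N1. The forecaster pictured a transition state with the carbon dioxide unit departing and C5 still bonded to C8. It expected the shift of C5 to come afterward on the descent, which would give a path in two stages. The forecaster judged that the driving force and the governing ring cleavage would place the transition state early. It reasoned that the furan would assist the shift of C5, and that this help would keep the barrier down.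

Now we turn to the calculation. Unless something else is named, an energy here is an electronic energy at B3LYP-D3(BJ)/def2-SVP in the gas phase and a barrier is counted from the minimum at the reactant end of the path. The bond orders are of Wiberg's kind, in the IAO basis. Watching C5 and N1, and the ring bonds N1-O3 and C2-O4, we find that 3% of the way along the stretch of the path in which the bonds change, the electronic energy at B3LYP-D3(BJ)/def2-SVP in the gas phase lies 12.0 kcal/mol above the minimum at the reactant end of the path; C5-N1 measures 2.34 Å (bond order 0.02), C5-C8 measures 1.48 Å (1.01), N1-O3 measures 1.50 Å (0.92), C2-O4 measures 1.51 Å (0.83).

Where does the transition state lie? The transition state lies at 31% of the stretch of the path in which the bonds change. As for its character, the blind forecast that the transition state would be early does not hold: the four forming and breaking bonds have made 43% of their change in bond order at the transition state, on average: by that measure (under 40% early, over 60% late) it is central; where it lies on the way, in per cent of the stretch, is another measure. For the climb to this transition state, the calculation gives a barrier that comes to 42.6 kcal/mol above the minimum at the reactant end of the path, in electronic energy at ωB97M-V/def2-TZVP//B3LYP-D3(BJ)/def2-SVP in the gas phase. The path itself has a barrier that comes to 38.9 kcal/mol above the minimum at the reactant end of the path, in electronic energy at B3LYP-D3(BJ)/def2-SVP in the gas phase. The blind forecast of 31.0 kcal/mol for the barrier in electronic energy above the minimum at the reactant end of the path at B3LYP-D3(BJ)/def2-SVP in the gas phase was 7.9 kcal/mol too low.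

And do the bonds change together or one after the other? Along the path C2-O4 and N1-O3 change together. In the ring, C2-O4 is half changed at 20% of the stretch of the path in which the bonds change, and N1-O3 is half changed at 25% of that stretch. Around C5, C5-N1 is half changed at 52% of that stretch, and C5-C8 is half changed at 66% of that stretch. Concerning the sequence, the blind forecast that C2-O4 would change before C5-N1 along the path holds: along the path C2-O4 changes before C5-N1. The forecast that the path would run in two stages does not hold: the path has a single stage.

Our attention moves to C5-N1 and C5-C8, and here 98% of the way along the stretch of the path in which the bonds change, the electronic energy at B3LYP-D3(BJ)/def2-SVP in the gas phase lies 18.4 kcal/mol below the minimum at the reactant end of the path; C5-N1 measures 1.42 Å (bond order 0.96), C5-C8 measures 2.01 Å (0.10), N1-O3 measures 2.73 Å (0.00), C2-O4 measures 2.57 Å (0.01). From the point at 98% of that stretch the energy has 27.8 kcal/mol yet to fall to the minimum at the product end of the path. For the whole step we have a reaction energy that comes to -46.2 kcal/mol between the minima at the two ends of the path, in electronic energy at B3LYP-D3(BJ)/def2-SVP in the gas phase.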